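`CN(C)C(=O)[C:9]1=[CH:10][C@@H:2]2[CH:1]=[CH:7][C@H:8]1[C:6](=O)[O:4]2`

The bonds to settle are C8-C6 and C2-O4, and the reaction as drawn is `CN(C)C(=O)[C:9]1=[CH:10][C@@H:2]2[CH:1]=[CH:7][C@H:8]1[C:6](=O)[O:4]2>>O=[C:6]=[O:4].CN(C)C(=O)[c:9]1[cH:8][cH:7][cH:1][cH:2][cH:10]1`.

As drawn, from left to right, this step is a retro-Diels-Alder loss of carbon dioxide from the bicyclic adduct of a 2-pyrone and an alkyne.

What is the molecule on the left? It is a bicyclic lactone with two bridgehead carbons, C2 and C8. Three bridges of two atoms each link them: C10 and C9, drawn with a double bond; C1 and C7, drawn with a double bond; and O4 and C6, with C6 as the carbonyl carbon.

What stands on the right? There are two molecules: carbon dioxide, which holds C6 and O4, and a benzene ring of C9, C8, C7, C1, C2 and C10 that carries the dimethylamide group.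

Which bonds are gone, and which are new? Two bonds break, C8-C6 and C2-O4. No new bond joins atoms that were apart on the left.

Which bonds change in kind? O4-C6, a single bond on the left, rises to a double bond in carbon dioxide. C8-C7, C8-C9, C1-C2 and C2-C10, drawn single on the left, gain double-bond character in the benzene ring. C7-C1 and C9-C10, drawn double on the left, are bonds of that ring on the right.

What sits at the reacting atoms? C8 and C2 each carry one hydrogen and are drawn as stereocentres on the left. The dimethylamide group stands on C9, the ring neighbour of C8.

Energies, geometries and harmonic frequencies alike come from B3LYP-D3(BJ)/def2-SVP, gas phase; the two reaction energies told here are taken between the separate, relaxed molecules of the two sides, as the product side's energy less the reactant side's; in this class one molecule becomes two. A correction of -2.1 kcal/mol leads from this step's reaction energy of -47.5 kcal/mol in electronic energy to -49.6 kcal/mol with zero-point energy. Zero-point energy is what vibrations hold even at absolute zero; where one molecule splits, some of its vibrations turn into translation and rotation of the two parts, which takes from the product side's zero-point energy. For the 8,144 computed steps of whatever class in which one molecule becomes two, the largest with 24 non-hydrogen atoms, the middle one of the corrections is -3.8 kcal/mol; four in five stay between -5.0 kcal/mol and -2.4 kcal/mol; for any such step of a class not counted here: take 3.8 kcal/mol off its electronic reaction energy; margin 1.4 kcal/mol. In this class by itself 367 steps are counted: a median correction of -2.1 kcal/mol, with four in five from -2.4 kcal/mol to -1.6 kcal/mol; this step's own correction lies inside that range. To estimate the reaction energy with zero-point energy of a further step of this class, take 2.1 kcal/mol off its electronic reaction energy and allow 0.5 kcal/mol, as far as that range reaches from the median; both margins are on the correction between the two kinds of energy, neither on the level's own error. The coarser rule, worked on this step, gives -51.3 kcal/mol where the calculation has -49.6 kcal/mol: 1.7 kcal/mol apart, outside the coarser rule's margin of 1.4 kcal/mol. With the class's median, -47.5 kcal/mol less 2.1 kcal/mol, the estimate for this step, -49.6 kcal/mol, meets the computed value to the tenth; here the class's rule comes nearer.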